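Bonds to make and break, read off `CO/[CH:6]=[CH:3]/[CH:9]=[CH2:1].C/[CH:5]=[CH:4]/C=O>>CO[C@H:6]1[CH:3]=[CH:9][CH2:1][C@H:5](C)[C@H:4]1C=O`: C1-C5 and C6-C4 form, C3-C6, C1-C9 and C5-C4 each drop to a single bond, and C9-C3 rises to a double bond. The step drawn here, read from left to right, is a Diels-Alder reaction. The left side holds two molecules. The diene `[CH2:1]=[CH:9]/[CH:3]=[CH:6]/OC` is a chain of four carbons, C6, C3, C9 and C1, with a methoxy group on C6, a hydrogen on each of C3 and C9, and a methylene end at C1. The dienophile `C/[CH:5]=[CH:4]/C=O` has its double bond between C5 and C4, with a methyl group on C5 and a formyl group on C4. The right side holds one molecule, `CO[C@H:6]1[CH:3]=[CH:9][CH2:1][C@H:5](C)[C@H:4]1C=O`, a six-membered carbon ring closed through C6, C3, C9, C1, C5 and C4. Its ring double bond lies between C9 and C3. C6, bearing the methoxy group, is bonded to C4, bearing the formyl group, and C5, bearing the methyl group, is bonded to the methylene carbon C1. C6, C5 and C4 are drawn as three stereocentres, each with one hydrogen. One set of geometries, optimised at B3LYP-D3(BJ)/def2-SVP, serves both levels; each reaction energy is taken between the separate, relaxed molecules of the two sides; the comparison is of electronic energies in the gas phase. At B3LYP-D3(BJ)/def2-SVP this step's reaction energy is -33.8 kcal/mol; at B3LYP-D3(BJ)/def2-TZVP it is -25.6 kcal/mol; the shift is +8.2 kcal/mol. Within the class, over 4,069 counted steps, the shift has its median at +7.6 kcal/mol; +5.0 kcal/mol to +8.9 kcal/mol holds eight of ten; this step is among those counted and lies inside that span. As to a further step of the class, the estimate of the reaction energy at B3LYP-D3(BJ)/def2-TZVP is the value at B3LYP-D3(BJ)/def2-SVP plus 7.6 kcal/mol, allowing 2.6 kcal/mol, that span's farthest reach from its median; that margin is on the change of level alone. For this step the rule yields -33.8 kcal/mol plus 7.6 kcal/mol, that is -26.2 kcal/mol, against -25.6 kcal/mol at B3LYP-D3(BJ)/def2-TZVP, a gap of 0.6 kcal/mol, inside the margin. With the geometries unchanged, a better level, ωB97M-V/def2-TZVP, gives this step a reaction energy of -36.5 kcal/mol.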